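The forecaster could see the drawn structures, the list of bonds that change, and the level and medium of the calculation; it could see no energy, no length and no bond order. The reactant is `[H]/N=N\C(N)=C\O`, written with labels as `[H]/[N:7]=[N:6]\C(N)=[CH:4]\O`. C4 bears a hydroxyl group and the hydrogen H4, and it is joined by a double bond to a central carbon that carries an amino group. That same central carbon is bonded to N6, and N6 is drawn with a double bond to N7. In the product, `[H]/[O+]=[C-:4]/C(=[NH2+])[NH:6][NH-:7]`, the former H4 stands on N6. C4-H4 breaks and N6-H4 forms in the same step. The product as drawn carries four formal charges: negative on C4 and on N7, positive on the oxygen and on the nitrogen of the former amino group. C4 and N6 are separated by one carbon only, so the reacting atoms close a ring of four atoms at the transition state.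

The forecaster reasoned that a hydrogen bridging two atoms with one carbon between them would find poor orbital overlap. It reasoned that shifts through so small a ring should therefore have intrinsically high barriers. The substituents were expected to add to the cost. The forecaster argued that removal of H4 would leave a carbanionic C4, and that the neighbouring oxygen could share this charge only in a costly oxonium-like form, but the idea of sharing is mistaken: in that form the oxygen donates electrons to C4 and takes none of the negative charge. The forecaster pictured the arrival of H4 on N6 as turning N7 into an anionic nitrogen and the amino group into an iminium. A product with this much separated charge was expected to lie well above the reactant. The forecaster inferred that the transition state should then stand close to the product in energy and in geometry. It therefore expected a late transition state with a stretched C4-H4 and an already short N6-H4, and the barrier guess would combine the cost of the small ring with the climb to the product.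

Geometry comes first in the calculation. The optimised reactant has a C4-H4 distance of 1.09 Å at the reactant end of the path. At the saddle point the same contact appears as a C4-H4 distance of 1.51 Å at the transition state. The forecast of 1.42 Å for C4-H4 came out 0.09 Å too short, which counts as a hit. On the other side of the migrating hydrogen, the optimised saddle point has an N6-H4 distance of 1.28 Å, and an N6-H4 distance of 1.03 Å at the product end of the path completes the transfer. For this forming bond, the blind forecast of 1.30 Å for N6-H4 at the transition state came out 0.02 Å too long, which counts as a hit. The saddle point is marked by a single imaginary frequency of 1612i cm-1, and of the stretching of the two forming and breaking bonds in the imaginary mode, C4-H4 makes up 51%.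

How far have the two bonds come at that point? A convention is needed here: charges are IAO charges and bond orders are Wiberg bond orders in the IAO basis, at B3LYP-D3(BJ)/def2-SVP. The computed structure shows a bond order of 0.41 for C4-H4 at the transition state and a bond order of 0.45 for N6-H4. In terms of progress, the two forming and breaking bonds have made 56% of their change in bond order on average. As to where the saddle point lies along the path, the blind forecast that the transition state would be late does not hold: this is a central transition state.

The height of the saddle point remains. Throughout, energies are given in electronic energy at ωB97M-V/def2-TZVP//B3LYP-D3(BJ)/def2-SVP in the gas phase, unless something else is named, and a barrier is counted from the minimum at the reactant end of the path. The product minimum is reached with a 37.3 kcal/mol reaction energy in electronic energy between the minima at the two ends of the path at ωB97M-V/def2-TZVP//B3LYP-D3(BJ)/def2-SVP in the gas phase. Two other functionals set the scale: one yields a 51.2 kcal/mol barrier in electronic energy above the minimum at the reactant end of the path at B3LYP-D3(BJ)/def2-SVP in the gas phase. Another single-point treatment yields a 55.6 kcal/mol barrier in electronic energy above the minimum at the reactant end of the path at M06-2X/def2-TZVP//B3LYP-D3(BJ)/def2-SVP in the gas phase. The reference calculation arrives at a 55.1 kcal/mol barrier in electronic energy above the minimum at the reactant end of the path at ωB97M-V/def2-TZVP//B3LYP-D3(BJ)/def2-SVP in the gas phase. The blind forecast of 58.0 kcal/mol for the barrier in electronic energy above the minimum at the reactant end of the path at ωB97M-V/def2-TZVP//B3LYP-D3(BJ)/def2-SVP in the gas phase came out 2.9 kcal/mol too high.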